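Start with the groups on the reacting atoms, read off the reaction as drawn: `C[N-:7][N+:8]#[C:9]C(F)(F)F.[CH2:2]=[CH2:3]>>C[N:7]1[N:8]=[C:9](C(F)(F)F)[CH2:2][CH2:3]1`. N7 carries a methyl group and a formal negative charge, and its other neighbour is N8. N8 carries the formal positive charge and has no substituent of its own: it has N7 on one side and C9 on the other, and it is drawn with a triple bond to C9. C9 carries the trifluoromethyl group, so three fluorines sit on the carbon right next to it. The other partner is ethene, `[CH2:2]=[CH2:3]`. C2 and C3 are its two methylene ends, joined by a double bond, each with two hydrogens and no substituent. Every group beyond hydrogen therefore sits on the chain N7, N8, C9: the methyl group at one end, the trifluoromethyl group at the other, and nothing on the middle atom.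

As drawn, from left to right, this step is a 1,3-dipolar cycloaddition of a nitrile imine to an alkene.

Now the atoms, traced into the product `C[N:7]1[N:8]=[C:9](C(F)(F)F)[CH2:2][CH2:3]1`. C9-C2 forms as a new bond at one end of the chain. N7-C3 forms as a new bond at the other end. Those are the two new bonds, and they tie the two ends of the chain to the two methylene ends of ethene. C9-N8 drops to a double bond. C2-C3 drops to a single bond. N7-N8 is drawn as a single bond on both sides of the arrow. Neither nitrogen has a formal charge in the product.

Going round the product, the five-membered ring runs N7, N8, C9, C2, C3 and closes back onto N7. The methyl group stays on N7, now a ring nitrogen. The trifluoromethyl group stays on C9, now a ring carbon with its double bond to N8. C2 is a ring methylene beside C9, and C3 is a ring methylene beside N7. At the saddle point the reacting atoms form a ring of five atoms.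

At B3LYP-D3(BJ)/def2-SVP in the gas phase: electronic energies, counted from the complex of the two partners; a bond's progress is the share made of its change in Wiberg bond order between the path's two ends. This step's barrier is 5.8 kcal/mol and its reaction energy -67.4 kcal/mol. At the saddle point C9-C2 measures 2.34 Å (bond order 0.23) and N7-C3 measures 2.51 Å (bond order 0.18). There the two forming bonds have come 21% of their way on the mean; in its class, 273 steps computed alike, the median is 23% and eight of ten lie between 19% and 26%: this step lies inside that span. Cut in two at their median reaction energy, -56.0 kcal/mol, these steps part so: the more downhill half has its saddle points at a median of 22%, the other half at 25%: in this class the bonds have come less far at the saddle points of the more downhill steps; this step is of the more downhill half. Its class beside two others computed alike, in the order of their median reaction energies; each gives that median and the median of how far the bonds have come at the saddle points: this step's own class, 273 steps: -56.0 kcal/mol, 23%; 142 steps of the kind a loss of carbon dioxide from a beta-lactone ([2+2] cycloreversion to an alkene): -14.7 kcal/mol, 59%; 54 steps of the kind an ester pyrolysis (syn elimination of an acid from a carboxylic or carbonic ester): +9.6 kcal/mol, 53%. A next step of this step's class has 4 points to allow for around the class's median: eight of ten or more of its steps keep within that; less far the more downhill that next step is.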